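`CC[S:3]Cc1cccnc1.FC(F)(F)[C:1](=[O:7])[O:2][OH:5]`

Let us begin with what the drawing gives us. On one side we have a sulfide: S3 carries an ethyl group, and on its other side a methylene that leads to a pyridine ring. Next to it stands the peracid, where C1 bears the trifluoromethyl group, the carbonyl oxygen O7 and O2, and O2 is joined to O5, which holds H5. The whole drawing is `CC[S:3]Cc1cccnc1.FC(F)(F)[C:1](=[O:7])[O:2][OH:5]>>CC[S@:3](Cc1cccnc1)=[O:5].FC(F)(F)[C:1]([OH:7])=[O:2]`. Reading across it, we see S3-O5 form and H5-O7 form, while O5-H5 breaks and O5-O2 breaks. In the drawing O2-C1 rises to a double bond and C1-O7 drops to a single bond.

The step drawn here, read from left to right, is an oxidation of a sulfide or thiophene at sulfur by a peracid. The barrier is computed for the neutral sulfide and the neutral peracid in the gas phase, so it gives no rate, and this step alone does not show how a sulfide compares with its sulfoxide.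

Before any numbers, we can follow how a forecaster would read these structures. The forecaster reasoned that S3 would attack O5 as O5-O2 broke and H5 moved to O7, all in a single stage with no intermediate. It judged that the pyridine ring should reduce the nucleophilicity of S3 only a little. It reasoned that the trifluoromethyl group would make O2 an excellent leaving group, so that the barrier should stay low. The forecaster expected S3-O5 to change before H5-O7, with H5 staying on O5 until the peroxide bond had broken. The forecaster argued that a large energy release should make the transition state early.

Now we walk the path from the reactant end. Unless something else is named, an energy here is an electronic energy at B3LYP-D3(BJ)/def2-SVP in the gas phase and a barrier is counted from the complex of the two partners. For the bonds, by bond order is meant the Wiberg bond order in the IAO basis, by charge the IAO charge. We put our eyes on S3, O5 and H5: at 2% of the stretch of the path in which the bonds change, the electronic energy at B3LYP-D3(BJ)/def2-SVP in the gas phase is 6.2 kcal/mol above the complex of the two partners, with S3-O5 at 2.51 Å (bond order 0.15), H5-O7 at 1.91 Å (0.06), O5-H5 at 0.99 Å (0.78), O5-O2 at 1.54 Å (0.82).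

Where does the transition state lie? 17% of the stretch of the path in which the bonds change lies before the transition state. The blind forecast that the transition state would be early holds: judged by how far the bond changes have come at the transition state, 16% on average (under 40% early, over 60% late), the transition state is early; the per cent of the stretch says where it lies on the way, which is another measure.

How high is it? The calculation gives a 14.4 kcal/mol barrier above the complex of the two partners, in electronic energy at ωB97M-V/def2-TZVP//B3LYP-D3(BJ)/def2-SVP in the gas phase, beside a 7.6 kcal/mol barrier above the complex of the two partners, in electronic energy at B3LYP-D3(BJ)/def2-SVP in the gas phase. The blind forecast of 13.0 kcal/mol for the barrier in electronic energy above the complex of the two partners at B3LYP-D3(BJ)/def2-SVP in the gas phase was 5.4 kcal/mol too high.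

Do the bonds change together or one after the other? The blind forecast that the path would run in one stage holds: along the path the bonds change in one stage. The forecast that S3-O5 would change before H5-O7 along the path holds: along the path H5-O7 lags behind S3-O5. Bond by bond, S3-O5 has made half of its change by 38% of the stretch of the path in which the bonds change, and H5-O7 has made half of its change by 92% of that stretch. Turning to the atoms around H5, along the path H5-O7 and O5-H5 change together. For the peroxide bond, along the path O5-O2 changes before O5-H5. At the transition state, O5-H5 is less advanced than O5-O2. S3-O5 is further along than O5-H5 at the transition state.

We look again at O7, H5 and O5: at 99% of the stretch of the path in which the bonds change, the electronic energy at B3LYP-D3(BJ)/def2-SVP in the gas phase is 26.7 kcal/mol below the complex of the two partners, with S3-O5 at 1.58 Å (bond order 1.08), H5-O7 at 1.15 Å (0.56), O5-H5 at 1.43 Å (0.28), O5-O2 at 2.43 Å (0.01).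

At 99% of that stretch the path is not yet at its end: the energy there lies 23.7 kcal/mol above the minimum at the product end of the path. For the whole path we have a reaction energy that comes to -50.4 kcal/mol between the minima at the two ends of the path, in electronic energy at B3LYP-D3(BJ)/def2-SVP in the gas phase. Oxidised sulfur needs a larger basis than def2-SVP. For steps of this kind the more reliable ωB97M-V/def2-TZVP puts the reaction energy about 10 kcal/mol lower than B3LYP-D3(BJ)/def2-SVP does, which would make it about -60 kcal/mol for this step.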